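`O=[N+]([O-])c1ccc([N:4]=[N+:7]=[N-:9])cc1.CO[C:8](C)=[CH2:1]`

Both reactions start from the same azide, `[N-:9]=[N+:7]=[N:4]c1ccc([N+](=O)[O-])cc1`, whose chain of three nitrogen atoms is attached through N4 to a benzene ring carrying a nitro group para to it. The partner in each case is an alkene with a methylene end, C1, and a substituted carbon, C8, which bears a methyl group and one further group. In the methoxy member that group is attached through its oxygen, as in `CO[C:8](C)=[CH2:1]`. In the acetyl member it is attached through its carbonyl carbon, as in `CC(=O)[C:8](C)=[CH2:1]`. The methoxy reaction is drawn as `O=[N+]([O-])c1ccc([N:4]=[N+:7]=[N-:9])cc1.CO[C:8](C)=[CH2:1]>>CO[C@@:8]1(C)[N:9]=[N:7][N:4](c2ccc([N+](=O)[O-])cc2)[CH2:1]1`, and the acetyl reaction has the same connectivity. Two bonds form, N4-C1 and N9-C8, and they close a ring of five atoms. The group that varies sits on C8, which gains a bond to N9.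

The nitro group should drain electron density from the azide, and the forecaster reasoned that this would make it a good electron acceptor. The forecaster expected the acetyl group to make C1 the most acceptor-like carbon of the alkene, and it reasoned that N4 would be the more nucleophilic end of the azide with N9 the more electrophilic end. Pairing N4 with C1 and N9 with C8 should therefore be the natural match for that member. For the methoxy member the forecaster expected the polarisation to be reversed, with the oxygen lone pair pushing density onto C1. The forecaster reasoned that the pairing drawn would then be a mismatch, with the donor on C8 giving no orbital advantage. The forecaster concluded that the acetyl member would have the lower barrier, and it guessed a size for the gap.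

Unless the sentence names something else, read every energy as electronic energy at ωB97M-V/def2-TZVP on geometries from B3LYP-D3(BJ)/def2-SVP in the gas phase and every barrier as measured from the separated molecules. The blind forecast that the acetyl member would have the lower barrier holds: the barrier in electronic energy above the separated molecules at ωB97M-V/def2-TZVP//B3LYP-D3(BJ)/def2-SVP in the gas phase for the acetyl member, 18.1 kcal/mol, is lower than that for the methoxy member, 26.3 kcal/mol. As for the size of the difference, the blind forecast of 3.0 kcal/mol for the gap by which the acetyl member would lie below the other, both barriers taken in electronic energy above the separated molecules at ωB97M-V/def2-TZVP//B3LYP-D3(BJ)/def2-SVP in the gas phase, came out 5.2 kcal/mol too small. Between the two members, the barrier in electronic energy above the separated molecules at ωB97M-V/def2-TZVP//B3LYP-D3(BJ)/def2-SVP in the gas phase of the methoxy member lies 8.2 kcal/mol above that of the acetyl member.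

The transition states come next. The varied group stands on C8, and the bond at that atom is N9-C8. N9-C8 at the transition state of the methoxy member, 2.19 Å, is shorter than that bond at the transition state of the acetyl member, 2.24 Å. At the methylene end the forming bond is N4-C1. N4-C1 at the transition state of the acetyl member, 2.11 Å, is shorter than that bond at the transition state of the methoxy member, 2.16 Å. Within the acetyl member, N9-C8 at the transition state of the acetyl member, 2.24 Å, is longer than N4-C1, 2.11 Å. The methoxy member shows lengths of 2.16 Å for N4-C1 and 2.19 Å for N9-C8 at the transition state of the methoxy member. By bond order is meant the Wiberg bond order in the IAO basis, at B3LYP-D3(BJ)/def2-SVP. The two members are about the same in the share of its change in bond order that N4-C1 has made and the share of its change in bond order that N9-C8 has made, all at the transition state. The transition state is early in both members.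

The step ends at the ring product, and the reaction energy in electronic energy between the separate, relaxed molecules of the two sides at ωB97M-V/def2-TZVP//B3LYP-D3(BJ)/def2-SVP in the gas phase for the methoxy member, -29.2 kcal/mol, is higher than that for the acetyl member, -31.1 kcal/mol. A second pair of barriers closes the comparison: the barrier in electronic energy above the separated molecules at B3LYP-D3(BJ)/def2-SVP in the gas phase for the methoxy member, 18.7 kcal/mol, is higher than that for the acetyl member, 11.4 kcal/mol.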